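`CCC/[C:8](C)=[S+:6]/[O-:1].FC(F)C[C:9]#[CH:7]`

The ring to keep in view has five atoms: C8, S6 and O1 of `CCC/[C:8](C)=[S+:6]/[O-:1]`, then C9 and C7 of `[CH:7]#[C:9]CC(F)F`. In that first molecule C8 carries a methyl and a propyl group and is double-bonded to S6, with the formal positive charge on S6 and the formal negative charge on O1. The alkyne has C7 at its open end, carrying only a hydrogen, and C9 at its inner end.

Drawn in full, the difluoromethyl member runs `CCC/[C:8](C)=[S+:6]/[O-:1].FC(F)C[C:9]#[CH:7]>>CCC[C@:8]1(C)[S:6][O:1][C:9](CC(F)F)=[CH:7]1`. C8-C7 forms, O1-C9 forms, C8-S6 drops to a single bond, and C7-C9 drops from a triple to a double bond. The product ring reads C8, S6, O1, C9, C7 and back to C8. The other member uses `C#CCOC(F)(F)F` as its alkyne, and everything else stays as it was.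

Where is the change, exactly? C9 carries a methylene carbon in both members. That methylene holds the difluoromethyl group in one and the trifluoromethoxy group in the other. Neither group is on a ring atom, and the methylene stands between each group and C9, an atom that gains a bond.

Open questions for these notes: what does the swap do to the barrier, does anything show at the new bond on C9, and does anything reach C8-C7 at the other end of the alkyne?

Convention for all of this: unless the sentence names something else, read every energy as electronic energy at ωB97M-V/def2-TZVP on geometries from B3LYP-D3(BJ)/def2-SVP in the gas phase and every barrier as measured from the separated molecules. The difluoromethyl member has a barrier of 21.7 kcal/mol in electronic energy above the separated molecules at ωB97M-V/def2-TZVP//B3LYP-D3(BJ)/def2-SVP in the gas phase for the difluoromethyl member. The trifluoromethoxy member comes to a barrier of 20.7 kcal/mol in electronic energy above the separated molecules at ωB97M-V/def2-TZVP//B3LYP-D3(BJ)/def2-SVP in the gas phase for the trifluoromethoxy member. Side by side, the barrier in electronic energy above the separated molecules at ωB97M-V/def2-TZVP//B3LYP-D3(BJ)/def2-SVP in the gas phase of the trifluoromethoxy member lies 1.1 kcal/mol below that of the difluoromethyl member.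

Now the saddle points, one bond at a time. C9 is the ring atom joined to the methylene, and the bond to ask about now is O1-C9. How long is it in each member? In the optimised structures, O1-C9 at the transition state of the trifluoromethoxy member, 2.21 Å, is shorter than that bond at the transition state of the difluoromethyl member, 2.28 Å.

Then both new bonds in view at once, C8-C7 included. The difluoromethyl saddle point has C8-C7 at 2.13 Å and O1-C9 at 2.28 Å at the transition state of the difluoromethyl member, and the trifluoromethoxy one has C8-C7 at 2.15 Å and O1-C9 at 2.21 Å at the transition state of the trifluoromethoxy member.

How far has each bond come? A note on terms: by bond order is meant the Wiberg bond order in the IAO basis, at B3LYP-D3(BJ)/def2-SVP. On that measure and on distance, the two members are about the same in the C8-C7 distance, the share of its change in bond order that C8-C7 has made and the share of its change in bond order that O1-C9 has made, all at the transition state. As for the place of the saddle point on the path, the transition state is early in both members.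

Where does the step end? Both members close to the ring drawn above, with the chain still on C9. For the two products, the reaction energy in electronic energy between the separate, relaxed molecules of the two sides at ωB97M-V/def2-TZVP//B3LYP-D3(BJ)/def2-SVP in the gas phase for the difluoromethyl member, -50.8 kcal/mol, and that for the trifluoromethoxy member, -51.7 kcal/mol, are about the same.

For the same two saddle points, the barrier in electronic energy above the separated molecules at B3LYP-D3(BJ)/def2-SVP in the gas phase for the difluoromethyl member, 11.3 kcal/mol, and that for the trifluoromethoxy member, 10.6 kcal/mol, are about the same.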